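`COC(=O)O[C:6](=[CH2:5])[CH2:1][O:2][C:8]#[N:4]>>COC(=O)O[C:6]([CH2:5][N:4]=[C:8]=[O:2])=[CH2:1]`

`C[Si](C)(C)C[C:6](=[CH2:5])[CH2:1][O:2][C:8]#[N:4]>>C[Si](C)(C)C[C:6]([CH2:5][N:4]=[C:8]=[O:2])=[CH2:1]`

The pair shown is made of two reactions of a single class: from left to right as drawn, a [3,3]-sigmatropic rearrangement of an allylic cyanate or thiocyanate to an isocyanate or isothiocyanate each time.

Both reactions have the same working part. On the left-hand side of each stands an allylic cyanate: C5 double-bonded to C6, then the methylene carbon C1, then O2, then the cyano carbon C8, triply bonded to N4. On the right-hand side of each stands an isocyanate: N4 is bonded to C5, C8 lies between N4 and O2 with a double bond to each, and the alkene now lies between C6 and C1. The right-hand side has one bond that the left-hand side lacks, N4-C5, and one bond is gone, O2-C1. C6-C5 drops to a single bond, C1-C6 rises to a double bond, C8-O2 rises to a double bond, and N4-C8 goes from triple to double. The one group that is changed is the substituent on C6. In the methoxycarbonyloxy member it is joined to C6 through an oxygen atom; in the (trimethylsilyl)methyl member it is joined through a methylene carbon that carries the silicon. On each side of both reactions, the group sits directly on C6, an atom whose bonds to C1 and C5 change, and C6 is next to C1 and C5, the carbons of the lost bond and the new bond.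

A difference of 1.0 kcal/mol or less is too close to call; above that, the lower reaction energy is the more negative or less positive one; one definition serves both members: right-hand side less left-hand side, taken between the reactant and the product, each at its lowest located minimum; the same structures, those optimised in the gas phase, are used in both media; the reaction energies compared are electronic ones, from the single level B3LYP-D3(BJ)/def2-SVP. In the gas phase, -31.5 kcal/mol is computed as the reaction energy of the methoxycarbonyloxy member, -29.5 kcal/mol as that of the (trimethylsilyl)methyl member, so that the methoxycarbonyloxy member lies 2.0 kcal/mol lower. For the reaction energy in a conductor-like polarizable continuum model of toluene the calculation returns -30.0 kcal/mol for the methoxycarbonyloxy member and -27.9 kcal/mol for the (trimethylsilyl)methyl member; the methoxycarbonyloxy member's reaction energy is the lower of the two, by 2.1 kcal/mol. The (trimethylsilyl)methyl member's reaction energy less the methoxycarbonyloxy member's equals the energy of an exchange on paper, in which the (trimethylsilyl)methyl member's reaction runs forwards and the methoxycarbonyloxy member's backwards. The step from the gas phase to the conductor-like model of toluene changes the reaction energy of the methoxycarbonyloxy member by +1.5 kcal/mol and that of the (trimethylsilyl)methyl member by +1.6 kcal/mol; with its sign, the difference is +2.0 kcal/mol before and +2.1 kcal/mol after the change, 0.1 kcal/mol apart. Within the class (205 counted pairs from 147 reactions), 0.2 kcal/mol is the median size of a difference's change, 1.5 kcal/mol that of a reaction energy's shift; in eight pairs out of ten the change is 0.5 kcal/mol or less; ranking is possible in the gas phase for 151 pairs: in the conductor-like model of toluene the ranking comes out the same in 143, opposite in none, too close to call in 8; that count includes this pair. Looking ahead to the next pair of this class, take the difference as it stands in the gas phase and use that value in the conductor-like model of toluene: eight pairs out of ten stay within 0.5 kcal/mol; the ranking is kept in 143 of 151 ranked pairs; for a single reaction energy the median shift is 1.5 kcal/mol, two times the difference's 0.2 kcal/mol or more; the counts compare one setting with the other and give no verdict on the continuum model. In this pair the difference changes by 0.1 kcal/mol, within the rule's 0.5 kcal/mol; the methoxycarbonyloxy member stays the lower member, in the gas phase and in the conductor-like model of toluene.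

How often such an estimate holds was counted on some computed cases of the class; for further cases it may hold less often.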